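Take the step as drawn, `FC(F)(F)[C:4]#[N+:6][S-:3].C[C:9](C)=[N:1]CC#N>>C[C:9]1(C)[C:4](C(F)(F)F)=[N:6][S:3][N:1]1CC#N`, and look at what sits on the reacting atoms. What does C4 carry? The trifluoromethyl group, and C4 is triply bonded to N6, which bears a formal positive charge. S3 stands at the end of that chain with a formal negative charge. And the other molecule? C9 carries two methyl groups and is doubly bonded to N1, and N1 carries a methylene group with a cyano group on it.

Which bonds must form? Two: C4-C9 and S3-N1. C9-N1 drops to a single bond, and C4-N6 stands as a double bond in the product, a five-membered ring. The step drawn here, read from left to right, is a 1,3-dipolar cycloaddition of a nitrile sulfide to an imine. This way round is computed here as a rival to the other one; whether partners of these two kinds take it in an experiment is not said here.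

The saddle point and the minima on both sides were optimised at B3LYP-D3(BJ)/def2-SVP in the gas phase. Now you can put your questions. How high is the barrier on these geometries? What is the reaction energy? And how far do those numbers differ from level to level?

For the numbers that open the case, unless something else is named, an energy here is an electronic energy at B3LYP-D3(BJ)/def2-SVP in the gas phase, and a barrier is counted from the separated molecules. Start at the geometry's own level: the step has a 6.2 kcal/mol barrier in electronic energy above the separated molecules at B3LYP-D3(BJ)/def2-SVP in the gas phase. Beside it stands a reaction energy in electronic energy between the separate, relaxed molecules of the two sides at B3LYP-D3(BJ)/def2-SVP in the gas phase that comes to -35.8 kcal/mol.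

Now leave the geometries as they are. What do you get? The step has a 12.2 kcal/mol barrier in electronic energy above the separated molecules at ωB97M-V/def2-TZVP//B3LYP-D3(BJ)/def2-SVP in the gas phase. Written as a shift, set against B3LYP-D3(BJ)/def2-SVP, ωB97M-V/def2-TZVP//B3LYP-D3(BJ)/def2-SVP raises the barrier, counted from the separated molecules, by 6.0 kcal/mol, both in electronic energy in the gas phase. For the two sides you get a reaction energy in electronic energy between the separate, relaxed molecules of the two sides at ωB97M-V/def2-TZVP//B3LYP-D3(BJ)/def2-SVP in the gas phase that comes to -45.0 kcal/mol.

Those geometries stay for the next name on your list as well. Here the step has a 15.7 kcal/mol barrier in electronic energy above the separated molecules at ωB97X-D/def2-TZVP//B3LYP-D3(BJ)/def2-SVP in the gas phase. Set against B3LYP-D3(BJ)/def2-SVP, ωB97X-D/def2-TZVP//B3LYP-D3(BJ)/def2-SVP raises the barrier, counted from the separated molecules, by 9.5 kcal/mol, both in electronic energy in the gas phase. And the two sides? They stand at a reaction energy in electronic energy between the separate, relaxed molecules of the two sides at ωB97X-D/def2-TZVP//B3LYP-D3(BJ)/def2-SVP in the gas phase that comes to -38.7 kcal/mol.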